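Before any energy, I look at what hangs on each reacting atom in `CC(=O)[CH:4]=[N+:1]=[N-:5].CCOC(=O)C[C:3]#[CH:7]>>CCOC(=O)C[C:3]1=[CH:7][N:5]=[N:1][C@H:4]1C(C)=O`. C4 carries one hydrogen and an acetyl group, and it is joined to N1, which in turn is joined to the end nitrogen N5. On the other molecule, C7 is the bare alkyne end with its one hydrogen, while C3 carries a methylene group that leads on to the ethyl ester. The ketone and the ester both stay intact in the product.

The step drawn here, read from left to right, is a 1,3-dipolar cycloaddition of a diazo compound to an alkyne.

Two bonds form: C4-C3 and N5-C7. C4-N1 drops to a single bond, and C3-C7 drops from a triple to a double bond. Reading the product as drawn, C3, C7, N5, N1 and C4 make a five-membered ring, with the acetyl group still on C4 and the ester arm still on C3.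

The saddle point of this step was optimised at B3LYP-D3(BJ)/def2-SVP, and so were the minima on both sides. There the reacting atoms form a ring of five atoms, and the carbonyl group on C4 is s-trans. As a chemist who plans from such numbers, I have two plain questions. How high is the barrier for this one saddle point? And how far does that number differ from level to level on the very same structures?

What follows is electronic energy at B3LYP-D3(BJ)/def2-SVP in the gas phase wherever nothing else is named, with each barrier counted from the separated molecules.

Each other level is a single point on those structures. Going from B3LYP-D3(BJ)/def2-SVP to ωB97M-V/def2-TZVP//B3LYP-D3(BJ)/def2-SVP, in electronic energy in the gas phase, raises the barrier, counted from the separated molecules, by 5.1 kcal/mol.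

The next single point uses the same structures again. Going from B3LYP-D3(BJ)/def2-SVP to ωB97X-D/def2-SVP//B3LYP-D3(BJ)/def2-SVP, in electronic energy in the gas phase, raises the barrier, counted from the separated molecules, by 3.5 kcal/mol.

What, then, are the barriers themselves? One set of structures, the saddle point and the minima on both sides as optimised at B3LYP-D3(BJ)/def2-SVP, gives a barrier in electronic energy above the separated molecules in the gas phase of 10.9 kcal/mol at B3LYP-D3(BJ)/def2-SVP, 16.0 kcal/mol at ωB97M-V/def2-TZVP and 14.4 kcal/mol at ωB97X-D/def2-SVP.

Now the two ends of the drawing, the separate starting molecules and the ring product. The geometry's own level puts between them a reaction energy of -52.1 kcal/mol between the separate, relaxed molecules of the two sides, in electronic energy at B3LYP-D3(BJ)/def2-SVP in the gas phase. The first single point gives a reaction energy of -53.2 kcal/mol between the separate, relaxed molecules of the two sides, in electronic energy at ωB97M-V/def2-TZVP//B3LYP-D3(BJ)/def2-SVP in the gas phase. The second gives a reaction energy of -58.2 kcal/mol between the separate, relaxed molecules of the two sides, in electronic energy at ωB97X-D/def2-SVP//B3LYP-D3(BJ)/def2-SVP in the gas phase.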